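Read off the drawing `C[B@H-:1](Cc1ccccc1)[N+:8](C)=[CH2:5]>>C[B:1](Cc1ccccc1)[N:8](C)[CH3:5]`, B1 carries a methyl group, a benzyl group and the hydrogen H1, and it is bonded to N8. N8 carries a methyl group of its own and a double bond to the methylene end C5, which bears two hydrogens. The step drawn here, read from left to right, is a hydride shift from boron to carbon in the Lewis adduct of a borane and an imine. The step starts from the Lewis adduct of the borane and the imine, and the B-N bond stays; the saddle point and the path are computed here for that adduct alone, in the gas phase. The reactant has its two formal charges on neighbouring atoms: minus on B1, plus on N8. B1 has four neighbours, and H1 is the one hydrogen among them. N8 and C5 have three neighbours each. In this step B1-H1 breaks and H1-C5 forms, with H1 changing partner from B1 to C5. C5-N8 drops to a single bond. What is new in the product is the H1-C5 bond: C5 is now a methyl group, and N8 bears two methyl groups beside B1. B1 has three neighbours, the methyl group, the benzyl group and N8, and both formal charges are gone. In this class one molecule passes through the saddle point; its barriers here are measured from the reactant at its lowest located minimum, at B3LYP-D3(BJ)/def2-SVP, gas phase, on that level's own geometries and harmonic frequencies. No vibration is ever at rest; what all of them keep at absolute zero is the zero-point energy, and its change enters the barrier. In electronic energy the barrier is 30.3 kcal/mol, with zero-point energy 28.7 kcal/mol: this step's correction comes to -1.6 kcal/mol. A median correction of -1.4 kcal/mol comes from 108 counted steps of the class; the range -1.7 kcal/mol to -0.9 kcal/mol covers four of five; the step told here lies inside that range. With only the electronic barrier of a further step in hand: take off 1.4 kcal/mol, keep 0.5 kcal/mol as margin; at least four of five counted steps lay inside. For this step the median correction gives 28.9 kcal/mol, the computed barrier 28.7 kcal/mol: a gap of 0.2 kcal/mol, inside the margin.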